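A: Take the groups on the reacting atoms in `c1cc2[nH]ccc2cc1-c1ncc([CH:3]=[O:7])cc1.C1[C:11](=[CH:2]CCC1)[N:5]1[C@@H](CCC1)[C:10](=O)[OH:4]>>c1nc(-c2ccc3[nH]ccc3c2)ccc1[C@H:3]([C@H:2]1CCCC/[C:11]1=[N+:5]1/[C@@H](CCC1)[C:10](=O)[O-:4])[OH:7]`. C3 is an aldehyde carbon bearing O7, and it sits on a pyridine ring. C2 is a ring carbon of a cyclohexene, double-bonded to C11, and C11 carries N5, the nitrogen of the proline ring.

B: And the acid?

A: The carboxylic acid stands on the ring carbon next to N5, with C10 as its carbon and O4-H4 as its hydroxyl group. C3-C2 forms, O7-H4 forms and H4-O4 breaks. C11-C2 drops to a single bond, N5-C11 rises to a double bond and O7-C3 becomes single. In the product N5 carries a positive formal charge and O4 a negative one.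

A: The change drawn is an addition of a proline enamine to an aldehyde.

B: What would one expect for the barrier from these structures?

A: The forecaster pictured a cyclic arrangement in which the acid would hand its proton to the aldehyde oxygen as the enamine carbon attacked. It reasoned that the electron-poor pyridine ring would help the attack. It also expected some cost from attack at a ring carbon. The forecaster argued that electrostatic and dispersion stabilization between the partners should offset much of the intrinsic barrier. It expected a positive barrier that would carry no entropy penalty in electronic energy.

B: And the energy of the step?

A: The forecaster reasoned that trading a carbon-oxygen pi bond for a carbon-carbon sigma bond would favour the product. It thought that charge separation in the gas phase would be costly, and it expected close ion pairing to repay that only in part. It also expected the proton shift from acid to alcohol to lose some stabilization. On balance the forecaster expected a downhill step.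

B: What do the energies rest on?

A: The scale is gas-phase electronic energy, from the separated molecules, unless said otherwise. Energies and geometries were produced by OrbMol v2, a neural network potential.

B: How high is the saddle point?

A: The calculation puts it at a 7.5 kcal/mol barrier, in electronic energy, above the separated molecules. The blind forecast of 7.0 kcal/mol for the barrier in electronic energy above the separate molecules was 0.5 kcal/mol too low. The path was followed from a single initial conformer.

B: Now the free energy. What is done with the low modes?

A: In the treatment after Grimme, each vibration's entropy lies between that of a harmonic oscillator and that of a free rotor, and the softer the vibration, the closer to the rotor; zero-point energy and enthalpy stay harmonic. The saddle point then stands at a 23.0 kcal/mol barrier, in free energy (Grimme's treatment of low modes, at 298 K and 1 atm), above the separated molecules. Free energy instead of electronic energy raises the barrier from the isolated molecules by 15.5 kcal/mol.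

B: Does the zero of the count change the answer?

A: The electronic barrier is 11.5 kcal/mol higher from the complex of the two partners than from the separated molecules. The saddle point then carries a 19.0 kcal/mol barrier, in electronic energy, above the partners' complex. Its free-energy counterpart is a 19.5 kcal/mol barrier, in free energy, above the partners' complex.

B: Where does the step go?

A: The step has a reaction energy of -9.5 kcal/mol, in electronic energy, between the isolated, relaxed molecules of the two sides. The blind forecast of -9.0 kcal/mol for the reaction energy in electronic energy between the isolated, relaxed molecules of the two sides came out 0.5 kcal/mol too high. It also has a reaction energy of 2.0 kcal/mol, in electronic energy, between the path's two minima (the zero here is the complex, not the isolated molecules). The potential approximates ωB97M-V in def2-TZVPD. The energy of the saddle point was lowered by three tenths of a kcal/mol, to agree with DFT on similar steps. Electronic energies hold no zero-point energy, while a hydrogen moves in this step.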